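The bonds to be made and broken are read off the labelled reaction `C[C:1]1=[C:7](N)C[C:5](=O)[O:4]1>>C[C:1](=[O:4])[C@:7]1(N)C[C:5]1=O`: C5-C7 forms and C5-O4 breaks. In this step a carbon-carbon bond forms, a carbon-oxygen bond breaks, a carbon-oxygen single bond becomes a double bond and a carbon-carbon double bond becomes a single bond; the steps of its class, steps that start from one molecule, taken from a public data set and computed anew, all share this pattern of bonds between the same elements. Membership goes by the changing bonds and by which of them share an atom, not by what else the molecule bears; the largest member has 10 non-hydrogen atoms. The reactant `C[C:1]1=[C:7](N)C[C:5](=O)[O:4]1` is a five-membered cyclic ester, a lactone whose ring runs through C1, C7, a methylene carbon, C5 and O4. O4 is the ring oxygen, bonded to C1 and to the carbonyl carbon C5, and C5 also bears the exocyclic carbonyl oxygen. C1 and C7 are joined by the ring double bond. C1 bears a methyl group and C7 an amino group. C5 and C7 have no bond between them in the reactant, and the methylene carbon stands between the two. At the saddle point the reacting atoms C1, C7, C5 and O4 form a ring of four atoms. C1-O4 rises to a double bond and C1-C7 drops to a single bond. The product `C[C:1](=[O:4])[C@:7]1(N)C[C:5]1=O` holds a new three-membered ring of carbon atoms, a cyclopropanone made up of C5, C7 and the methylene carbon. C7 now bears the amino group and an acetyl group, whose carbonyl is C1 and O4, and it is a stereocentre as drawn. C5 is now a ketone carbon. The geometries come from B3LYP-D3(BJ)/def2-SVP; the barriers, electronic energies in the gas phase, count from the minimum at the reactant end of the path. This step's barrier reads 57.5 kcal/mol at M06-2X/def2-TZVP and 56.1 kcal/mol at ωB97M-V/def2-TZVP, a move by -1.4 kcal/mol. That move has a median of -3.0 kcal/mol in its class (82 steps computed alike) and runs from -3.8 kcal/mol to -1.1 kcal/mol in eight of ten: this step lies inside that span. For a next step of this class computed alike, add the class's median to its barrier at M06-2X/def2-TZVP and allow 1.9 kcal/mol either way for the barrier at ωB97M-V/def2-TZVP: the sum lay that near in eight of ten or more of the steps counted. This step's own two misses: 1.4 kcal/mol with nothing added, 1.6 kcal/mol with the median added (54.5 kcal/mol against 56.1 kcal/mol); the second is within the allowance; on this step the median added makes the miss larger, not smaller. This step is itself among the 82 steps counted.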